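Which bonds change in `[CH:9]#[N+:6][CH2-:5].C/[CH:8]=[CH:3]/Sc1ccccc1>>C[C@@H:8]1[CH:9]=[N:6][CH2:5][C@H:3]1Sc1ccccc1`, and how does the computed barrier of this step stand within its class? As drawn, from left to right, this step is a 1,3-dipolar cycloaddition of a nitrile ylide to an alkene. In `[CH:9]#[N+:6][CH2-:5]`, C9 carries one hydrogen and a triple bond to N6, which bears the formal positive charge; N6 is also singly bonded to C5, a methylene end with the formal negative charge. In `C/[CH:8]=[CH:3]/Sc1ccccc1`, C8 carries a methyl group and one hydrogen, while C3 carries one hydrogen and a phenylthio group, whose sulfur is bonded to a benzene ring. The methyl group and the sulfur are drawn trans across the double bond between C8 and C3. Two bonds form: C9-C8 forms between the ylide's hydrogen-bearing carbon and the methyl-bearing alkene carbon, and C5-C3 forms between the methylene end and the sulfur-bearing alkene carbon. C8-C3 drops to a single bond. The product `C[C@@H:8]1[CH:9]=[N:6][CH2:5][C@H:3]1Sc1ccccc1` is a neutral five-membered ring of C8, C9, N6, C5 and C3, with a double bond between C9 and N6. C8 and C3 are its two stereocentres. Every structure stays as optimised in the gas phase; a solvent model changes the energy alone; the barriers told here are electronic energies, all at B3LYP-D3(BJ)/def2-SVP; barriers are heights above the separated molecules. This step has a barrier of 4.0 kcal/mol in the gas phase and one of 5.5 kcal/mol in a conductor-like polarizable continuum model of acetonitrile: a change of +1.5 kcal/mol. Across the 166 steps counted in this class, the same change of medium shifts the barrier by +1.8 kcal/mol in the median, and by +0.8 kcal/mol to +2.7 kcal/mol in eight of ten; this step belongs to those counted and lies within that span. If a further step of this class is in question, the barrier in the gas phase plus 1.8 kcal/mol serves as the estimate of the one in the conductor-like model of acetonitrile; the margin on that is 1.0 kcal/mol (so far does the span reach from its median); the margin is on the shift alone, not on how true the continuum model is; the margin of this class is larger than half of its median shift (1.0 kcal/mol against 1.8 kcal/mol): in eight of ten counted steps the barrier shifts the same way, by +0.8 kcal/mol at one end and +2.7 kcal/mol at the other. Taking this step as the case, 4.0 kcal/mol plus 1.8 kcal/mol is 5.8 kcal/mol, and the calculation in the conductor-like model of acetonitrile has 5.5 kcal/mol; the two lie 0.3 kcal/mol apart, inside the margin; had nothing been added, 1.5 kcal/mol would lie between the two.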